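`[Rh+2:1]<-1<-2<-3<-4(<-[c]5([c-]1([c]4([c]3(C)[c]52C)C)C)C)([O:6]C(C(C)(C)C)=[O:4])<-[n:5]1c(-c2ccc3ccccc3[cH:3]2)cc(=O)[nH]c1SCCCCC(NO)=O`

Let us start with what stays put on both sides: the methyl-ringed carbon ring sits on Rh1, N5 of the pyrimidinone ring sits on Rh1, and the sulfur chain ending in its hydroxamic acid group rides along untouched: `[Rh+2:1]<-1<-2<-3<-4(<-[c]5([c-]1([c]4([c]3(C)[c]52C)C)C)C)([O:6]C(C(C)(C)C)=[O:4])<-[n:5]1c(-c2ccc3ccccc3[cH:3]2)cc(=O)[nH]c1SCCCCC(NO)=O>>[Rh+2:1]<-1<-2<-3<-45(<-[O:6]=C(C(C)(C)C)[OH:4])(<-[c-]6(C)[c]1(C)[c]2([c]3(C)[c]64C)C)<-[n:5]1c([nH]c(cc1-c1ccc2ccccc2[c:3]15)=O)SCCCCC(=O)NO`. As drawn, the step is a metalation of an aromatic carbon by rhodium, with the proton passed to a bound carboxylate. In the drawing Rh1-C3 and H3-O4 form while C3-H3 breaks. OrbMol v2 (a neural network potential) yielded the energies and structures. We now read the left side of the board. In the starting complex Rh1 carries pentamethylcyclopentadienyl and pivalate. The pivalate holds Rh1 through O6, and its other oxygen, O4, hangs free. H3 sits on C3, a carbon of the naphthalene group, next to the carbon that carries the pyrimidinone ring. Though it is not drawn, at the start C3 is in contact with Rh1. On the right side, the acid we form stays on Rh1 through O6, and a new ring runs through Rh1, N5 and C3. This is one step of the cycle, from a complex taken as formed. Opening the carboxylate chelate comes before this step and is not in the barrier. The system carries one positive charge in all, and the counterion was left out. Now we ask what the drawing leaves open. How far does C3 stand from Rh1 along the way? In the reactant form Rh1-C3 is 2.51 Å, at the transition state 2.20 Å, in the product form 2.04 Å. Where does H3 stand on its passage from C3 to O4? C3-H3 goes from 1.09 Å in the reactant form to 1.34 Å at the transition state, and H3-O4 is 1.29 Å at the saddle point and 0.98 Å in the product form. How does H3 line up between those atoms? The angle C3-H3-O4 measures 170° at the saddle point. What happens to the hold on O6? In the reactant form Rh1-O6 is 2.07 Å, at the saddle point 2.11 Å, in the product form 2.16 Å. How do O6 and C3 sit around the metal? The angle O6-Rh1-C3 measures 97° at the transition state. What angle does the new ring keep at Rh1? At the saddle point the angle N5-Rh1-C3 is 76°, in the product form 78°. How tall is this step on the energy scale? OrbMol v2 approximates ωB97M-V/def2-TZVPD; a small network taught at that level on similar steps corrected the electronic energies. Zero-point energy is missing from the electronic energies, and a hydrogen moves in this step. Barriers start from the starting form, in gas-phase electronic energy. We write down a 9.2 kcal/mol barrier for this step. A single initial conformer lies behind the barrier. The end lies 4.6 kcal/mol below the start, and the board gives a return barrier of 13.8 kcal/mol.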